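What happens to the atoms in this step, and how firmly can I state its barrier?

Let us begin with the drawing, `CC[C:6](=[O:2])/[C:9](Br)=[C:1](/C)[O:5][Si:7](C)(C)C>>CC/[C:6]([O:2][Si:7](C)(C)C)=[C:9](\Br)[C:1](C)=[O:5]`. C6 carries an ethyl group and a double bond to O2. Its neighbour C9 carries a bromine atom and a double bond to C1. C1 carries a methyl group and a single bond to O5, and O5 is joined to Si7, which holds three methyl groups. The step drawn here, read from left to right, is a 1,5-shift of a silyl group between the two oxygens of a silyl enol ether of a 1,3-dicarbonyl compound.

Now take the reactant slowly. It holds a ketone at C6 and a silyl enol ether across C9, C1 and O5. The reacting atoms form a chain that runs O2, C6, C9, C1, O5, with Si7 on the O5 end. The double bond between C9 and C1 is drawn with C6 and O5 on the same side, and the bromine atom shares a side with the methyl group on C1.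

Nothing enters or leaves: reactant and product are isomers. O2-Si7 forms and O5-Si7 breaks, and Si7 keeps its three methyl groups throughout. Four bonds of the chain change their order. C6-C9 rises to a double bond, and C1-O5 rises to a double bond. O2-C6 drops to a single bond, and C9-C1 drops to a single bond. The ethyl group, the bromine atom and the methyl group on C1 all stay where they are.

What is new in the product, `CC/[C:6]([O:2][Si:7](C)(C)C)=[C:9](\Br)[C:1](C)=[O:5]`, is a silyl enol ether across O2, C6 and C9 and a ketone at C1. Its double bond between C6 and C9 is drawn with O2 and C1 on the same side.

Gas phase, electronic energies, barriers from the reactant at its lowest located minimum; the geometries come from B3LYP-D3(BJ)/def2-SVP. This step's barrier reads 9.3 kcal/mol at B3LYP-D3(BJ)/def2-SVP and 9.6 kcal/mol at ωB97M-V/def2-TZVP, a move by +0.3 kcal/mol. Eight of ten of the 96 steps of its class computed alike show a move between -0.4 kcal/mol and +0.6 kcal/mol, with a median of +0.1 kcal/mol: this step lies inside that span. A small median move, +0.1 kcal/mol: what counts on a next step of this class computed alike is the allowance, 0.5 kcal/mol around the barrier at B3LYP-D3(BJ)/def2-SVP with the median added: it held in eight of ten or more of these steps. On this step itself 9.3 kcal/mol with the median added gives 9.4 kcal/mol, 0.2 kcal/mol from the 9.6 kcal/mol at ωB97M-V/def2-TZVP: within that allowance; with nothing added the two barriers lie 0.3 kcal/mol apart; this step is itself among the 96 steps counted.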